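Read the drawing first. The chloro member is `Cl[C:6](=[CH2:5])[CH2:9][CH2:2][C:8](Cl)=[CH2:3]>>Cl[C:6]([CH2:5][CH2:3][C:8](Cl)=[CH2:2])=[CH2:9]`. Each chain end is a methylene, C5 and C3, double-bonded to C6 and C8, and the inner methylenes C9 and C2 are joined to each other. Chlorine sits on C6 and on C8. The trifluoromethyl member, `C=C(CCC(=C)C(F)(F)F)C(F)(F)F`, carries a trifluoromethyl group at each of those two places, and nothing else changes. C5-C3 forms and C9-C2 breaks. C6-C9 and C2-C8 each rise to a double bond, while C5-C6 and C8-C3 each drop to a single bond. The product is the same molecule as the reactant, and the reacting atoms form a ring of six atoms, a chair at the transition state. The changed group therefore stands on a reacting atom, directly next to the carbons of the new bond and of the old one.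

The forecaster reasoned that C6 and C8 would take on partial unpaired-electron character in the chair. It reasoned that a group able to stabilise a radical centre there should bring the barrier down. The forecaster thought that chlorine could do this through its lone pairs. It judged that a trifluoromethyl group would offer no such help and that its inductive pull would work against the ring. The forecaster concluded that the chloro member would have the lower barrier and that a definite gap would separate the two.

What follows is electronic energy at ωB97M-V/def2-TZVP on geometries from B3LYP-D3(BJ)/def2-SVP in the gas phase wherever nothing else is named, with each barrier counted from the reactant at its lowest located minimum. The blind forecast that the chloro member would have the lower barrier does not hold: the barrier in electronic energy above the reactant at its lowest located minimum at ωB97M-V/def2-TZVP//B3LYP-D3(BJ)/def2-SVP in the gas phase for the trifluoromethyl member, 33.6 kcal/mol, is lower than that for the chloro member, 35.1 kcal/mol. On the size of the gap, the blind forecast of 2.0 kcal/mol for the gap by which the chloro member would lie below the other, both barriers taken in electronic energy above the reactant at its lowest located minimum at ωB97M-V/def2-TZVP//B3LYP-D3(BJ)/def2-SVP in the gas phase, came out 3.5 kcal/mol too large. Member against member, the barrier in electronic energy above the reactant at its lowest located minimum at ωB97M-V/def2-TZVP//B3LYP-D3(BJ)/def2-SVP in the gas phase of the trifluoromethyl member lies 1.5 kcal/mol below that of the chloro member.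

Now the two transition states. Bond orders are Wiberg bond orders in the IAO basis, at B3LYP-D3(BJ)/def2-SVP. The bond that breaks is the one to look at now, with the group sitting right beside it. C9-C2 at the transition state of the trifluoromethyl member, 1.85 Å, is longer than that bond at the transition state of the chloro member, 1.81 Å. Bond against bond inside each member, C5-C3 at the transition state of the chloro member, 1.82 Å, and C9-C2, 1.81 Å, are about the same, and C5-C3 at the transition state of the trifluoromethyl member, 1.85 Å, and C9-C2, 1.85 Å, are about the same.

Next, how far the bonds have come. The mean share of their change in bond order that the two forming and breaking bonds have made at the transition state of the chloro member, 50%, and that at the transition state of the trifluoromethyl member, 50%, are about the same. At the transition state of the chloro member, C9-C2 is less advanced than C5-C3, and at the transition state of the trifluoromethyl member, C9-C2 is less advanced than C5-C3. For the evenness of the change, the calculation has a synchronicity of 0.69 at the transition state of the chloro member against a synchronicity of 0.74 at the transition state of the trifluoromethyl member. The transition state is central in both members.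

At the end of the step, the reaction energy in electronic energy between the separate, relaxed molecules of the two sides at ωB97M-V/def2-TZVP//B3LYP-D3(BJ)/def2-SVP in the gas phase for the chloro member, 0.0 kcal/mol, and that for the trifluoromethyl member, 0.0 kcal/mol, are about the same.

One more look at the two barriers. The barrier in electronic energy above the reactant at its lowest located minimum at B3LYP-D3(BJ)/def2-SVP in the gas phase for the chloro member, 30.1 kcal/mol, is higher than that for the trifluoromethyl member, 28.8 kcal/mol.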